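How close can a forecast made from the drawn structures alone come to the barrier and the transition state of this step?

Let us begin with what the forecaster could see, and what it could not. It had the structures, the bonds that change, and the level and medium of the calculation, and it had no number from that calculation. The step in front of it is `[CH2:3]=[N+:6]=[N-:7].CC(C)O[CH:8]=[C:2](C)C>>CC(C)O[C@H:8]1[N:7]=[N:6][CH2:3][C:2]1(C)C`. The step drawn here, read from left to right, is a 1,3-dipolar cycloaddition of a diazo compound to an alkene. In the drawing, partner A is `[CH2:3]=[N+:6]=[N-:7]`, which bears C3, N6 and N7, and partner B is `C[C:2](C)=[CH:8]OC(C)C`, which bears C2 and C8.

Read the drawing atom by atom. C3 is the carbon end of partner A, N6 its middle nitrogen and N7 its terminal nitrogen. C8 carries a hydrogen and the isopropoxy group, while C2 carries two methyl groups. Two new bonds form, C3-C2 and N7-C8, and these close a five-membered ring. C2-C8 drops to a single bond, and so does C3-N6.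

Now to what the forecaster made of this. It reasoned that the alkoxy group on C8 would polarize the alkene. The forecaster argued that C3 would be the most reactive end of the dipole. It concluded that the forming C3-C2 bond should be shorter at the transition state than the forming N7-C8 bond. The forecaster judged that the two methyl groups on C2 would add to the alkene's electron richness, and it reasoned that a nucleophilic dipole would not welcome this. It expected a barrier above that of a simple unsubstituted alkene. It assumed that counting from the complex of the two partners would add to that figure. From all this it guessed one value for the barrier and one length for each forming bond. It pictured a central transition state, midway between reactants and product.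

Now to the calculation. The transition state of this path carries a single imaginary frequency of 497i cm-1. Along the path the bonds change in one stage. Of the stretching of the two forming bonds in the imaginary mode, C3-C2 makes up 68%.

How high is the climb? Energies are given in electronic energy at ωB97X-D/def2-TZVP//B3LYP-D3(BJ)/def2-SVP in the gas phase and a barrier is counted from the complex of the two partners, unless something else is named. For this climb the calculation gives a barrier of 28.2 kcal/mol at ωB97X-D/def2-TZVP//B3LYP-D3(BJ)/def2-SVP in the gas phase, in electronic energy, above the complex of the two partners. The blind forecast of 22.0 kcal/mol for the barrier in electronic energy above the complex of the two partners at ωB97X-D/def2-TZVP//B3LYP-D3(BJ)/def2-SVP in the gas phase lies 6.2 kcal/mol under the calculated value. At the other end of the path stands the ring, with a reaction energy of -28.6 kcal/mol at ωB97X-D/def2-TZVP//B3LYP-D3(BJ)/def2-SVP in the gas phase, in electronic energy, between the minima at the two ends of the path.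

How long are the forming bonds at the saddle point? The optimised structure has C3-C2 measuring 2.21 Å at the transition state. The forecast of 2.22 Å for C3-C2 is 0.01 Å longer than the calculated value and counts as a hit. The bond at the nitrogen end shows N7-C8 measuring 2.36 Å. The forecast of 2.52 Å for N7-C8 is 0.16 Å longer than the calculated value. The finished ring has C3-C2 measuring 1.54 Å at the product end of the path and N7-C8 measuring 1.50 Å.

How far have the bonds come at the transition state? Charges are IAO charges and bond orders are Wiberg bond orders in the IAO basis, at B3LYP-D3(BJ)/def2-SVP. The forming bonds appear as C3-C2 with a bond order of 0.35 at the transition state and N7-C8 with a bond order of 0.27. The bonds of the two starting molecules appear as C3-N6 with a bond order of 1.30, C2-C8 with a bond order of 1.47 and N6-N7 with a bond order of 2.24. C3-C2 has made 36% of its change in bond order, and N7-C8 has made 29% of its change in bond order. The two forming bonds have made 33% of their change in bond order on average. For the transition state as a whole, the blind forecast that the transition state would be central does not hold: this is an early transition state.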